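The nitrone `C=CC[N+:1](=[CH2:4])[O-:6]` carries an allyl group on N1, and the same nitrogen bears both O6 and the methylene carbon C4. As drawn, N1 has a formal positive charge and O6 a formal negative charge, while C4 bears two hydrogens and no other substituent. The alkene `[CH2:3]=[C:5](C)[N+](=O)[O-]` has a terminal methylene, C3, and an inner carbon, C5, which bears both a methyl group and a nitro group. Each end of the nitrone must bond to one alkene carbon, and bonding at both ends closes a ring of five atoms.

This gives a fork in the connectivity. In the substituted carbon at carbon connectivity, C4-C5 and O6-C3 form, as in `C=CC[N+:1](=[CH2:4])[O-:6].C[C:5]([N+](=O)[O-])=[CH2:3]>>C=CC[N:1]1[CH2:4][C@@:5](C)([N+](=O)[O-])[CH2:3][O:6]1`, and the product is `C=CC[N:1]1[CH2:4][C@@:5](C)([N+](=O)[O-])[CH2:3][O:6]1`. In the substituted carbon at oxygen connectivity, C4-C3 and O6-C5 form, as in `C=CC[N+:1](=[CH2:4])[O-:6].C[C:5]([N+](=O)[O-])=[CH2:3]>>C=CC[N:1]1[CH2:4][CH2:3][C@:5](C)([N+](=O)[O-])[O:6]1`, and the product is `C=CC[N:1]1[CH2:4][CH2:3][C@:5](C)([N+](=O)[O-])[O:6]1`. On every path C4-N1 drops to a single bond and C5-C3 drops to a single bond. Each connectivity has an endo and an exo path, four paths in all, and on each of them the reacting atoms form a ring of five atoms at the transition state.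

From the structures alone, the forecaster reasoned that the nitro group would make C3 strongly electrophilic and that O6 would be the more nucleophilic end of the nitrone. It expected that O6 should therefore pair with C3 and C4 with C5. The forecaster argued that attack of O6 on C5 would be electronically mismatched and that both paths with O6-C5 would lie above both paths with C4-C5. Within each connectivity it expected that exo would lie below endo, since repulsion between the nitro oxygens and O6 and contact with the allyl group should count against the endo approach.

Barriers are counted from the separated molecules; unless something else is named they are given in electronic energy, in the gas phase, at ωB97M-V/def2-TZVP//B3LYP-D3(BJ)/def2-SVP. The blind forecast that the barriers would rise in the order the exo substituted carbon at carbon path, the endo substituted carbon at carbon path, the exo substituted carbon at oxygen path and the endo substituted carbon at oxygen path does not hold: in rising order of the barrier in electronic energy above the separated molecules at ωB97M-V/def2-TZVP//B3LYP-D3(BJ)/def2-SVP in the gas phase: the endo substituted carbon at carbon path, 4.8 kcal/mol, and the endo substituted carbon at oxygen path, 5.5 kcal/mol, about the same; the exo substituted carbon at oxygen path, 6.9 kcal/mol, and the exo substituted carbon at carbon path, 7.7 kcal/mol, about the same.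

The two endo paths can be set side by side: the barrier in electronic energy above the separated molecules at ωB97M-V/def2-TZVP//B3LYP-D3(BJ)/def2-SVP in the gas phase of the endo substituted carbon at carbon path and that of the endo substituted carbon at oxygen path lie 0.7 kcal/mol apart, which counts as about the same. The endo substituted carbon at carbon path and the endo substituted carbon at oxygen path lie too close to name a winner. Within the substituted carbon at carbon connectivity, the barrier in electronic energy above the separated molecules at ωB97M-V/def2-TZVP//B3LYP-D3(BJ)/def2-SVP in the gas phase of the endo substituted carbon at carbon path lies 2.9 kcal/mol below that of the exo substituted carbon at carbon path. Across the two connectivities, the barrier in electronic energy above the separated molecules at ωB97M-V/def2-TZVP//B3LYP-D3(BJ)/def2-SVP in the gas phase of the endo substituted carbon at carbon path lies 2.1 kcal/mol below that of the exo substituted carbon at oxygen path. The four barriers span a range of 2.9 kcal/mol between the lowest and the highest value of the barrier in electronic energy above the separated molecules at ωB97M-V/def2-TZVP//B3LYP-D3(BJ)/def2-SVP in the gas phase in the series. Turning from the barriers to the two products, in rising order of the reaction energy in electronic energy between the separate, relaxed molecules of the two sides at ωB97M-V/def2-TZVP//B3LYP-D3(BJ)/def2-SVP in the gas phase: the endo substituted carbon at oxygen path, -40.9 kcal/mol, and the exo substituted carbon at oxygen path, -40.9 kcal/mol, about the same; the endo substituted carbon at carbon path, -35.5 kcal/mol, and the exo substituted carbon at carbon path, -35.5 kcal/mol, about the same.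

For the transition states themselves, the charges are IAO charges and the bond orders are of Wiberg's kind, in the IAO basis, at B3LYP-D3(BJ)/def2-SVP. The substituted carbon at carbon connectivity has C4-C5 and O6-C3 as its new bonds: C4-C5 stands at 33% of its change in bond order at the transition state of the endo substituted carbon at carbon path, and O6-C3 stands at 49% of its change in bond order. Of that structure as a whole, the transition state of the endo substituted carbon at carbon path is central. The exo path of this connectivity forms the same two bonds: C4-C5 stands at 33% of its change in bond order at the transition state of the exo substituted carbon at carbon path, and O6-C3 stands at 47% of its change in bond order. For this structure, the transition state of the exo substituted carbon at carbon path is early.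

The substituted carbon at oxygen connectivity has C4-C3 and O6-C5 as its new bonds: C4-C3 stands at 46% of its change in bond order at the transition state of the endo substituted carbon at oxygen path, and O6-C5 stands at 25% of its change in bond order. At the transition state of the endo substituted carbon at oxygen path, C4-C3 is further along than O6-C5, and the transition state of the endo substituted carbon at oxygen path is early. The exo path of this connectivity forms those two bonds too: C4-C3 stands at 45% of its change in bond order at the transition state of the exo substituted carbon at oxygen path, and O6-C5 stands at 24% of its change in bond order. At the transition state of the exo substituted carbon at oxygen path, O6-C5 is less advanced than C4-C3, and the transition state of the exo substituted carbon at oxygen path is early.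

The charges on the two alkene carbons can be read path by path. The calculation assigns a charge of -0.17 e on C3 at the transition state of the endo substituted carbon at carbon path and a charge of -0.02 e on C5. The optimised structure of the exo path in this connectivity has a charge of -0.17 e on C3 at the transition state of the exo substituted carbon at carbon path and a charge of -0.02 e on C5. In the other connectivity, the endo path carries a charge of -0.29 e on C3 at the transition state of the endo substituted carbon at oxygen path and a charge of 0.09 e on C5. Its exo path carries a charge of -0.30 e on C3 at the transition state of the exo substituted carbon at oxygen path and a charge of 0.09 e on C5.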